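Look at the groups as drawn, class: `[N-:3]=[N+:1]=[O:7].COC(OC)[CH:5]=[C:2](C)C>>COC(OC)[C@H:5]1[N:3]=[N:1][O:7][C:2]1(C)C`. You see that C2 carries two methyl groups, while C5 carries one hydrogen and the dimethoxymethyl group. Now take the second alkene, `COC[CH:5]=[C:2](C)C`. Its C5 carries a methoxymethyl group, and the two methyl groups stay on C2. The other partner, `[N-:3]=[N+:1]=[O:7]`, is the same in both reactions. Which bonds change as drawn? Two bonds form, O7-C2 and N3-C5. C2-C5 drops to a single bond, and so does O7-N1. The product ring has five atoms.

What has been changed, and where does it sit? One methoxy group has gone from the carbon attached to C5. The change therefore sits next to an atom that gains a bond.

What would you expect from the structures alone? The forecaster reasoned that neither group was conjugated with the double bond. It judged that the group could act only through induction and through its size at C5. It expected the second oxygen to pull electron density out of the alkene, and that should slightly raise the barrier. The forecaster also reasoned that the larger group would resist pyramidalization at C5 as the nitrogen-carbon bond forms. The forecaster expected the methoxymethyl member to have the lower barrier, and it guessed a size for the gap.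

For what comes now, keep in mind the setting, unless another is named: electronic energy, ωB97M-V/def2-TZVP//B3LYP-D3(BJ)/def2-SVP, the gas phase, with a barrier measured from the complex of the two partners. On the order of the two members: the blind forecast that the methoxymethyl member would have the lower barrier holds: the barrier in electronic energy above the complex of the two partners at ωB97M-V/def2-TZVP//B3LYP-D3(BJ)/def2-SVP in the gas phase for the dimethoxymethyl member, 31.4 kcal/mol, is higher than that for the methoxymethyl member, 29.4 kcal/mol. The blind forecast of 1.5 kcal/mol for the gap by which the methoxymethyl member would lie below the other, both barriers taken in electronic energy above the complex of the two partners at ωB97M-V/def2-TZVP//B3LYP-D3(BJ)/def2-SVP in the gas phase, came out 0.5 kcal/mol too small, which counts as a hit. Read from one member to the other, the barrier in electronic energy above the complex of the two partners at ωB97M-V/def2-TZVP//B3LYP-D3(BJ)/def2-SVP in the gas phase of the dimethoxymethyl member lies 2.0 kcal/mol above that of the methoxymethyl member.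

Now turn to the two transition states. You should ask about N3-C5, on the atom that carries the group, and then about O7-C2. One note on the terms: charges are IAO charges and bond orders are Wiberg bond orders in the IAO basis, at B3LYP-D3(BJ)/def2-SVP. What do the two members show? The two members are about the same in the O7-C2 distance, the N3-C5 distance, the charge on O7, the charge on N3, the charge on C2 and the charge on C5, all at the transition state. How far along the path do they stand? The transition state is early in both members.

Where does the step end? The reaction energy in electronic energy between the minima at the two ends of the path at ωB97M-V/def2-TZVP//B3LYP-D3(BJ)/def2-SVP in the gas phase for the dimethoxymethyl member, -7.6 kcal/mol, is higher than that for the methoxymethyl member, -12.9 kcal/mol.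

How far does the effect hang on the level? The dimethoxymethyl side shows a barrier for the dimethoxymethyl member of 27.4 kcal/mol in electronic energy above the complex of the two partners at B3LYP-D3(BJ)/def2-SVP in the gas phase. The methoxymethyl side shows a barrier for the methoxymethyl member of 25.8 kcal/mol in electronic energy above the complex of the two partners at B3LYP-D3(BJ)/def2-SVP in the gas phase.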